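Here is the starting material, `CC/[N:3]=[C:4](\C)[N:6](CC(=O)OC)[C:5](C)=O`, and the groups around its reacting atoms can be read straight off it. An ethyl group stands on N3, and N3 is double-bonded to C4. C4 carries a methyl group and a single bond to N6. N6 holds three groups: C4, the acetyl carbon C5, and a methylene that leads on to a methyl ester. C5 bears its own methyl group and a carbonyl oxygen. N3 and N6 are both joined to C4, so the two nitrogens are one atom apart.

The product as drawn is `CC[N:3](/[C:4](C)=[N:6]/CC(=O)OC)[C:5](C)=O`. Set the two drawings side by side and the acetyl group has changed nitrogen: it stood on N6 and now stands on N3. C5-N3 forms and C5-N6 breaks in the same step. The double bond shifts as well: C4-N3 drops to a single bond, and N6-C4 rises to a double bond. The ethyl group stays on N3, the methyl group stays on C4, and the methylene with its ester stays on N6. Nothing in the ester changes, and C5 keeps its methyl group and its oxygen. So one group walks across a single carbon, and the nitrogen that lets go of it takes up the double bond.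

How high is the pass for that walk? No structure was relaxed in a solvent: each number there rests on single points at the gas-phase geometries and is set against the gas phase; energies are electronic, at B3LYP-D3(BJ)/def2-SVP, the barrier counted from the minimum at the reactant end of the path; 0.5 kcal/mol or less counts as about the same. For this hop of the acetyl group, the calculation comes to a barrier of 28.6 kcal/mol in the gas phase. The acetyl group on C5 is the one group that changes its place in the step. The conductor-like model lowers the barrier by 2.8 kcal/mol in acetonitrile and lowers it by 1.5 kcal/mol in toluene. SMD lowers the barrier by 2.0 kcal/mol in acetonitrile and lowers it by 0.9 kcal/mol in toluene. The two continuum models part most for acetonitrile: SMD gives a barrier 0.8 kcal/mol higher than the conductor-like model. By charge is meant the IAO charge. The labelled atoms are the acetyl carbon C5, the nitrogens N3 and N6, and the carbon C4 that joins them; C5-N3 forms and C5-N6 breaks, and C4-N3 drops to a single bond as N6-C4 rises to a double bond. The labelled atoms bear about as much charge, whatever its sign, at the transition state as at the reactant end of the path. In every 100 steps computed alike whose labelled atoms bear about as much charge, signs aside, at the transition state, acetonitrile in the conductor-like model lowers the barrier in 46, raises it in 18 and leaves it about the same in 36: this step belongs to the 46 with the lower barrier; in SMD acetonitrile lowers this step's barrier.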